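Let us start where the forecaster starts, with nothing on the whiteboard but the two drawings. The forecaster thought first of a four-membered ring coming apart into two double bonds. We draw the reactant, `C[C@H:6]1[O:1][C@H:7]2CC[C@H:5]21`, and next to it the product, `C/[CH:6]=[CH:5]\CC[CH:7]=[O:1]`. In the reactant O1, C6, C5 and C7 make up a four-membered ether ring, and C6 carries the methyl group. C5 and C7 also belong to a second four-membered ring, closed by two methylene carbons. In the product both rings are open. C7-C5 breaks and C6-O1 breaks. C6-C5 rises to a double bond, and O1-C7 rises to a double bond, which gives the aldehyde. The two methylene carbons stay as the tether between alkene and aldehyde.

Now the reasoning from the drawings alone. The forecaster reasoned that C7-C5 would be the weakest link, since it is shared by both small rings. It reasoned that the carbon centres left by that cleavage could be stabilised, at C7 by the neighbouring oxygen and at C5 by developing double-bond character toward C6. From this one would expect C7-C5 to be the more stretched of the two breaking bonds at the saddle point, with C6-O1 expected to be stretched less. On the barrier, the forecaster argued that opening two small rings should bring the climb below that of an ordinary four-membered ether. It thought, too, that the unfavourable character of such a fragmentation would keep the climb from being small. With one bond expected to be largely gone, the other only partly stretched and the products lying below, the forecaster judged that the transition state would sit midway along the path.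

Let us go through what the calculation has for each of these points, geometry before energy. We begin at the carbon-carbon bond shared by the rings. The optimised structures have C7-C5 at 1.55 Å at the reactant end of the path and then C7-C5 at 1.89 Å at the transition state. For this distance, the forecast of 2.20 Å for C7-C5 came out 0.31 Å too long.

Next we look across the ring at the carbon-oxygen bond. Here we find C6-O1 at 1.45 Å at the reactant end of the path and C6-O1 at 2.02 Å at the transition state. The forecast of 1.90 Å for C6-O1 came out 0.12 Å too short, which counts as a hit. But the guess that C7-C5 would be the more stretched of the two breaking bonds does not hold: C6-O1 has stretched further.

The reacting atoms form a ring of four atoms at the saddle point, and that structure carries a single imaginary frequency of 1174i cm-1. We can ask how the two stretches share in that motion. In the mode, C7-C5 makes up 56% of the stretching of the two breaking bonds in the imaginary mode, while C6-O1 makes up 44% of the stretching of the two breaking bonds in the imaginary mode.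

Lengths are one measure, and bond orders are another, for which we need a convention: by bond order is meant the Wiberg bond order in the IAO basis, by charge the IAO charge, at B3LYP-D3(BJ)/def2-SVP. Among the breaking bonds, the bond order of C7-C5 at the transition state, 0.49, is larger than that of C6-O1, 0.29. The two bonds that gain order appear as C6-C5 with a bond order of 1.20 at the transition state and O1-C7 with a bond order of 1.24. Counted as progress, C7-C5 has made 50% of its change in bond order, and C6-O1 has made 69% of its change in bond order. Then on average the two breaking bonds stand at 60% of their change in bond order. As to the course of the path, the path has a single stage. Where does that put the saddle point between the two ends? The blind forecast that the transition state would be central holds: the transition state is central.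

The charges on the oxygen are worth a line on the board as well. The calculation puts -0.44 e on O1 at the reactant end of the path and -0.60 e on O1 at the transition state. For its carbon partner in the new carbonyl group we write 0.11 e on C7 at the reactant end of the path and 0.27 e on C7 at the transition state.

What remains is the energy, and before we write one down we fix the convention: the level is ωB97M-V/def2-TZVP//B3LYP-D3(BJ)/def2-SVP in the gas phase and the energies are given in electronic energy, unless something else is named; a barrier is counted from the minimum at the reactant end of the path. Between reactant and product we have a reaction energy in electronic energy between the minima at the two ends of the path at ωB97M-V/def2-TZVP//B3LYP-D3(BJ)/def2-SVP in the gas phase that comes to -17.1 kcal/mol. The climb to the saddle point comes out as a 52.5 kcal/mol barrier in electronic energy above the minimum at the reactant end of the path at ωB97M-V/def2-TZVP//B3LYP-D3(BJ)/def2-SVP in the gas phase. Against that number, the blind forecast of 36.0 kcal/mol for the barrier in electronic energy above the minimum at the reactant end of the path at ωB97M-V/def2-TZVP//B3LYP-D3(BJ)/def2-SVP in the gas phase came out 16.5 kcal/mol too low.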